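Look at this step with me and ask which bonds have to be made and broken: `c1ccc(O[C:1]([CH:9]=[C:8]=[O:7])=[O:4])cc1.C1CC1[CH:5]=[O:6]>>c1ccc(O[C:1]2=[CH:9][C:8](=[O:7])[O:6][C@@H:5](C3CC3)[O:4]2)cc1`. The step drawn here, read from left to right, is a [4+2] cycloaddition of an alpha-oxoketene with a carbonyl compound to a 1,3-dioxin-4-one.

What do you have on the left? Two molecules. The first is the alpha-oxoketene: C1 is a carbonyl carbon, double-bonded to O4, and it bears a phenoxy group and C9. C9 carries one hydrogen and is double-bonded to C8, and C8 is double-bonded to O7. The second is cyclopropanecarbaldehyde: C5 carries one hydrogen and a cyclopropyl ring, and it is double-bonded to O6.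

Which bonds are new on the right? Two bonds form, O4-C5 and C8-O6. And what becomes of the double bonds of the left side? C5-O6 drops to a single bond, O4-C1 drops to a single bond, and C9-C8 drops to a single bond, while C1-C9 rises to a double bond. Does any atom leave its partner? No: all the atoms of both molecules end up in one product.

That product holds a six-membered ring. Go round it once: C1, C9, C8, O6, C5, O4. What sits at the reacting atoms on this side? C5 stands between the ring oxygens O4 and O6, with its hydrogen and its cyclopropyl ring, and you see it drawn as a stereocentre of one configuration. C8 is a carbonyl carbon of the ring, with O7 outside the ring, and the phenoxy group stands on C1.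

A reaction energy is the difference between the separate, relaxed molecules of the two sides; the comparison is of electronic energies in the gas phase; both levels are run on one set of geometries, from B3LYP-D3(BJ)/def2-SVP. The reaction energy of this step is -12.7 kcal/mol at B3LYP/def2-SVP, -18.0 kcal/mol at B3LYP-D3(BJ)/def2-SVP: the reaction energy shifts by -5.3 kcal/mol. Over 473 counted steps of this class, the same change of level shifts the reaction energy by -6.1 kcal/mol in the median, by -7.6 kcal/mol to -4.3 kcal/mol in eight of ten; among those counted, this step lies inside that span. As to a further step of the class, the estimate of the reaction energy at B3LYP-D3(BJ)/def2-SVP is the value at B3LYP/def2-SVP less 6.1 kcal/mol, allowing 1.8 kcal/mol, that span's farthest reach from its median; the margin tells how well the one level can stand in for the other in this class, not how accurate either is. For this step the rule yields -12.7 kcal/mol less 6.1 kcal/mol, that is -18.8 kcal/mol, where B3LYP-D3(BJ)/def2-SVP gives -18.0 kcal/mol, a gap of 0.8 kcal/mol, inside the margin.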